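The hydrogen member of this pair runs as `[CH2:1]=[N+:2]=[N-:4].COC[C:5]#[CH:9]>>COC[C:5]1=[CH:9][N:4]=[N:2][CH2:1]1`. The diazo compound `[CH2:1]=[N+:2]=[N-:4]` bears only hydrogen on C1, and the alkyne `[CH:9]#[C:5]COC` bears a methoxymethyl group on C5 and a hydrogen on C9. The acetyl member starts from `CC(=O)[CH:1]=[N+:2]=[N-:4]`, with an acetyl group in place of one hydrogen on C1, and meets the same alkyne. The change thus sits directly on an atom that gains a bond. In both members C1-C5 and N4-C9 form, so a five-membered ring closes. In the product `COC[C:5]1=[CH:9][N:4]=[N:2][CH2:1]1`, C1-N2 drops to a single bond and C5-C9 drops from a triple to a double bond, and in `COC[C:5]1=[CH:9][N:4]=[N:2][C@H:1]1C(C)=O` the acetyl group stays on C1.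

The forecaster reasoned that the alkyne would be a plain partner. It thought that the diazo compound would react mainly through a filled orbital centred on C1. The forecaster expected the acetyl group to draw electron density from C1 into the carbonyl and make C1 a poorer nucleophile. It also reasoned that this delocalisation would stabilise the separated diazo compound and would be partly lost at the transition state. An acetyl group on C1 should also be pushed toward the methoxymethyl arm on C5. The forecaster concluded that the hydrogen member would have the lower barrier by a definite amount.

The level is ωB97M-V/def2-TZVP//B3LYP-D3(BJ)/def2-SVP in the gas phase, the energies are given in electronic energy and a barrier is counted from the separated molecules, unless something else is named. The blind forecast that the hydrogen member would have the lower barrier holds: the barrier in electronic energy above the separated molecules at ωB97M-V/def2-TZVP//B3LYP-D3(BJ)/def2-SVP in the gas phase for the acetyl member, 17.7 kcal/mol, is higher than that for the hydrogen member, 16.0 kcal/mol. The blind forecast of 4.0 kcal/mol for the gap by which the hydrogen member would lie below the other, both barriers taken in electronic energy above the separated molecules at ωB97M-V/def2-TZVP//B3LYP-D3(BJ)/def2-SVP in the gas phase, came out 2.3 kcal/mol too large. Set side by side, the barrier in electronic energy above the separated molecules at ωB97M-V/def2-TZVP//B3LYP-D3(BJ)/def2-SVP in the gas phase of the acetyl member lies 1.7 kcal/mol above that of the hydrogen member. For comparison, the barrier in electronic energy above the separated molecules at B3LYP-D3(BJ)/def2-SVP in the gas phase for the hydrogen member, 12.7 kcal/mol, and that for the acetyl member, 13.5 kcal/mol, are about the same.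

What do the two transition states look like? In both, the reacting atoms form a ring of five atoms, and in the acetyl member the carbonyl group on C1 is s-trans. The optimised structures have 2.25 Å for C1-C5 and 2.31 Å for N4-C9 at the transition state of the hydrogen member, and 2.27 Å for C1-C5 and 2.19 Å for N4-C9 at the transition state of the acetyl member. By bond order is meant the Wiberg bond order in the IAO basis, at B3LYP-D3(BJ)/def2-SVP. How far has each new bond come on that measure? The two members are about the same in the C1-C5 distance, the share of its change in bond order that C1-C5 has made and the share of its change in bond order that N4-C9 has made, all at the transition state. Within the acetyl member, C1-C5 and N4-C9 are about equally far along at the transition state of the acetyl member. Along the path, the transition state is early in both members. At the end of the step, the reaction energy in electronic energy between the separate, relaxed molecules of the two sides at ωB97M-V/def2-TZVP//B3LYP-D3(BJ)/def2-SVP in the gas phase for the acetyl member, -51.0 kcal/mol, is higher than that for the hydrogen member, -57.3 kcal/mol. Turning to the new bond at N4, N4-C9 at the transition state of the acetyl member, 2.19 Å, is shorter than that bond at the transition state of the hydrogen member, 2.31 Å. Which way does the N4-C9 distance go with the barrier in this pair?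

In this pair the lower barrier in electronic energy above the separated molecules at ωB97M-V/def2-TZVP//B3LYP-D3(BJ)/def2-SVP in the gas phase goes with the longer N4-C9 distance at the transition state.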